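`N#C[C:5]([CH:4]=[CH2:8])=[CH2:3].C[C:1](C1CC1)=[S:6]`

The ring in which the bonds change holds six atoms at the saddle point, C3, C5, C4, C8, S6 and C1, and the reaction that closes it is `N#C[C:5]([CH:4]=[CH2:8])=[CH2:3].C[C:1](C1CC1)=[S:6]>>C[C@@:1]1(C2CC2)[CH2:3][C:5](C#N)=[CH:4][CH2:8][S:6]1`. What can be read off the drawing alone? C3 and C8 are the two methylene ends of `[CH2:8]=[CH:4][C:5](=[CH2:3])C#N`, C5 carries the cyano group, and C1 carries a methyl group and a cyclopropyl group beside its double bond to S6. C3-C1 forms and C8-S6 forms. C1-S6 drops to a single bond, C3-C5 drops to a single bond, C4-C8 drops to a single bond, and C5-C4 rises to a double bond. As drawn, from left to right, this step is a hetero-Diels-Alder reaction of a diene with a thiocarbonyl compound. The saddle point in question is the exo one.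

What is a barrier worth without its level? The saddle point and the minima on both sides were optimised at B3LYP-D3(BJ)/def2-SVP, and each other level is a single point on those geometries. Three things have to be known: how high is the barrier at the geometry's own level, what do the other levels give, and how far does each stand from the first? The level is B3LYP-D3(BJ)/def2-SVP in the gas phase, the energies are given in electronic energy and a barrier is counted from the separated molecules, unless something else is named. The starting figure is a barrier that comes to 8.0 kcal/mol in electronic energy above the separated molecules at B3LYP-D3(BJ)/def2-SVP in the gas phase. Does that number belong to its basis set? With the basis set exchanged, the calculation yields a barrier that comes to 8.5 kcal/mol in electronic energy above the separated molecules at B3LYP-D3(BJ)/6-31G(d)//B3LYP-D3(BJ)/def2-SVP in the gas phase. A second functional now enters, on two basis sets. Its single point on the saddle point brings a barrier that comes to 15.1 kcal/mol in electronic energy above the separated molecules at ωB97X-D/6-311+G(d,p)//B3LYP-D3(BJ)/def2-SVP in the gas phase. The other basis set brings a barrier that comes to 16.4 kcal/mol in electronic energy above the separated molecules at ωB97X-D/def2-TZVP//B3LYP-D3(BJ)/def2-SVP in the gas phase.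

Now the product end of the step, level by level. The geometry's own level has a -34.6 kcal/mol reaction energy in electronic energy between the separate, relaxed molecules of the two sides at B3LYP-D3(BJ)/def2-SVP in the gas phase. The exchanged basis set has a -33.9 kcal/mol reaction energy in electronic energy between the separate, relaxed molecules of the two sides at B3LYP-D3(BJ)/6-31G(d)//B3LYP-D3(BJ)/def2-SVP in the gas phase. The second functional has a -37.1 kcal/mol reaction energy in electronic energy between the separate, relaxed molecules of the two sides at ωB97X-D/6-311+G(d,p)//B3LYP-D3(BJ)/def2-SVP in the gas phase, and on its other basis set there stands a -36.2 kcal/mol reaction energy in electronic energy between the separate, relaxed molecules of the two sides at ωB97X-D/def2-TZVP//B3LYP-D3(BJ)/def2-SVP in the gas phase.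

How far, then, does each barrier stand from the starting figure? Take the exchanged basis set again. In electronic energy in the gas phase, the change from B3LYP-D3(BJ)/def2-SVP to B3LYP-D3(BJ)/6-31G(d)//B3LYP-D3(BJ)/def2-SVP moves the barrier, counted from the separated molecules, by 0.5 kcal/mol: the two values count as about the same. Then the second functional, one basis set at a time. In electronic energy in the gas phase, the change from B3LYP-D3(BJ)/def2-SVP to ωB97X-D/6-311+G(d,p)//B3LYP-D3(BJ)/def2-SVP raises the barrier, counted from the separated molecules, by 7.1 kcal/mol. And the remaining level? In electronic energy in the gas phase, the change from B3LYP-D3(BJ)/def2-SVP to ωB97X-D/def2-TZVP//B3LYP-D3(BJ)/def2-SVP raises the barrier, counted from the separated molecules, by 8.4 kcal/mol.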